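`Cl[C:7]1=[CH:2]C[CH:1]=[CH:5]1.COC(=O)[C:3](OC(C)=O)=[CH2:4]`

Student: How high is the barrier of this step, and how much does that number depend on the level of theory?

Tutor: Start with the bonds: C2-C3 and C1-C4 have to be made in `Cl[C:7]1=[CH:2]C[CH:1]=[CH:5]1.COC(=O)[C:3](OC(C)=O)=[CH2:4]>>COC(=O)[C@:3]1(OC(C)=O)[C@H:2]2C[C@H:1]([CH:5]=[C:7]2Cl)[CH2:4]1`. C2 and C1 belong to the ring of `Cl[C:7]1=[CH:2]C[CH:1]=[CH:5]1`, and C3 and C4 are the two ends of the double bond of `[CH2:4]=[C:3](OC(C)=O)C(=O)OC`. No bond breaks as drawn. C3-C4 drops to a single bond, C2-C7 drops to a single bond, C5-C1 drops to a single bond, and C7-C5 rises to a double bond. The chlorine stays on C7, and the methoxycarbonyl and acetoxy groups both stay on C3. As drawn, from left to right, this step is a Diels-Alder reaction.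

The saddle point and the minima on both sides were optimised at B3LYP-D3(BJ)/def2-SVP, and every other level here is a single point on those geometries. At the saddle point the reacting atoms form a ring of six atoms, and the shape is endo. Three questions are open. How high does the saddle point lie at the geometry's own level? What do the other levels give for this same saddle point? And how far does each of them stand from the geometry's own level?

Unless something else is named, an energy here is an electronic energy at B3LYP-D3(BJ)/def2-SVP in the gas phase and a barrier is counted from the separated molecules. For this step the calculation finds a barrier that comes to 9.5 kcal/mol above the separated molecules, in electronic energy at B3LYP-D3(BJ)/def2-SVP in the gas phase. A single point with another basis set yields a barrier that comes to 9.6 kcal/mol above the separated molecules, in electronic energy at B3LYP-D3(BJ)/6-31G(d)//B3LYP-D3(BJ)/def2-SVP in the gas phase. Turning to a second functional, the step has a barrier that comes to 12.7 kcal/mol above the separated molecules, in electronic energy at M06-2X/6-31G(d)//B3LYP-D3(BJ)/def2-SVP in the gas phase. With another basis set for that functional, the step has a barrier that comes to 14.9 kcal/mol above the separated molecules, in electronic energy at M06-2X/6-311+G(d,p)//B3LYP-D3(BJ)/def2-SVP in the gas phase. A third functional brings a barrier that comes to 12.0 kcal/mol above the separated molecules, in electronic energy at PBE0-D3(BJ)/def2-TZVP//B3LYP-D3(BJ)/def2-SVP in the gas phase.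

What about the other end of the step, `COC(=O)[C@@]1(OC(C)=O)C[C@H]2C=C(Cl)[C@@H]1C2`? On the geometry's own level the step has a reaction energy that comes to -31.7 kcal/mol between the separate, relaxed molecules of the two sides, in electronic energy at B3LYP-D3(BJ)/def2-SVP in the gas phase. Next comes a reaction energy that comes to -31.8 kcal/mol between the separate, relaxed molecules of the two sides, in electronic energy at B3LYP-D3(BJ)/6-31G(d)//B3LYP-D3(BJ)/def2-SVP in the gas phase. The second functional brings a reaction energy that comes to -36.9 kcal/mol between the separate, relaxed molecules of the two sides, in electronic energy at M06-2X/6-31G(d)//B3LYP-D3(BJ)/def2-SVP in the gas phase, and with its other basis set the step has a reaction energy that comes to -32.9 kcal/mol between the separate, relaxed molecules of the two sides, in electronic energy at M06-2X/6-311+G(d,p)//B3LYP-D3(BJ)/def2-SVP in the gas phase. The third functional brings a reaction energy that comes to -34.2 kcal/mol between the separate, relaxed molecules of the two sides, in electronic energy at PBE0-D3(BJ)/def2-TZVP//B3LYP-D3(BJ)/def2-SVP in the gas phase.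

Now the barrier once more, level by level, in the same order, each set against the geometry's own level. For the other basis set of the opening functional, in electronic energy in the gas phase, the change from B3LYP-D3(BJ)/def2-SVP to B3LYP-D3(BJ)/6-31G(d)//B3LYP-D3(BJ)/def2-SVP moves the barrier, counted from the separated molecules, by 0.1 kcal/mol: the two values count as about the same. For the second functional, in electronic energy in the gas phase, the change from B3LYP-D3(BJ)/def2-SVP to M06-2X/6-31G(d)//B3LYP-D3(BJ)/def2-SVP raises the barrier, counted from the separated molecules, by 3.2 kcal/mol. With its other basis set, in electronic energy in the gas phase, the change from B3LYP-D3(BJ)/def2-SVP to M06-2X/6-311+G(d,p)//B3LYP-D3(BJ)/def2-SVP raises the barrier, counted from the separated molecules, by 5.4 kcal/mol. For the third functional, in electronic energy in the gas phase, the change from B3LYP-D3(BJ)/def2-SVP to PBE0-D3(BJ)/def2-TZVP//B3LYP-D3(BJ)/def2-SVP raises the barrier, counted from the separated molecules, by 2.5 kcal/mol.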